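`C[Si:7](C)(C)[CH2:1][C:8](CC#N)=[O:5]`

The bonds to make and break, Si7-O5 and Si7-C1, stand in `C[Si:7](C)(C)[CH2:1][C:8](CC#N)=[O:5]>>C[Si:7](C)(C)[O:5][C:8](CC#N)=[CH2:1]`. The step drawn here, read from left to right, is a 1,3-shift of a silyl group from carbon to oxygen.

On the left is a ketone. Its carbonyl carbon, C8, is double-bonded to O5 and carries two arms. One arm is the methylene carbon C1, which is bonded to Si7. The other arm is a second methylene, and that one bears the cyano group, a carbon triple-bonded to nitrogen. Si7 belongs to a trimethylsilyl group: three methyl groups sit on the silicon, and its fourth bond goes to C1. On the right is a silyl enol ether. The new bond Si7-O5 puts the trimethylsilyl group on oxygen, and O5 now has two single bonds, one to silicon and one to C8. Si7-C1 is gone, and C1 is left as a terminal methylene end with two hydrogens. C1-C8 rises to a double bond. C8-O5 drops to a single bond. C8 is now an alkene carbon, bonded to C1, to O5 and to the methylene that bears the cyano group.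

The two levels differ in how the energy is computed, not in the structures: the geometries are those of B3LYP-D3(BJ)/def2-SVP; the comparison is of electronic energies in the gas phase; each reaction energy is taken between the reactant and the product, each at its lowest located minimum. At M06-2X/def2-TZVP this step's reaction energy is -12.3 kcal/mol; at ωB97M-V/def2-TZVP it is -9.9 kcal/mol; the shift is +2.4 kcal/mol. Within the class, over 203 counted steps, the median shift is +2.9 kcal/mol, with eight of ten between +2.5 kcal/mol and +3.4 kcal/mol; this step is among those counted and lies under that span. For a further step in this class, the reaction energy at ωB97M-V/def2-TZVP is estimated as the one at M06-2X/def2-TZVP plus 2.9 kcal/mol, with a margin of 0.5 kcal/mol, as far as that span reaches from the median; it is the shift's spread that the margin measures: how near either level comes to the true value is another matter. For this step the rule yields -12.3 kcal/mol plus 2.9 kcal/mol, that is -9.4 kcal/mol, where ωB97M-V/def2-TZVP gives -9.9 kcal/mol; the two values lie 0.5 kcal/mol apart, inside the margin; a step beyond the span's end nearer the median can still lie inside the margin, which is the span's longer side.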